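In `CC(=O)N(C)[C:8]1=[C:3](C)[CH2:2][N:4]=[N:9][CH2:7]1>>CC(=O)N(C)[C:8]([C:3](C)=[CH2:2])=[CH2:7].[N:4]#[N:9]` the bonds that have to change are C2-N4, C7-N9, C2-C3, C8-C7, N9-N4 and C3-C8. C2-N4 and C7-N9 break. C2-C3 and C8-C7 each rise to a double bond, N9-N4 rises to a triple bond, and C3-C8 drops to a single bond.

What do the structures show around these bonds? The drawn ring has six atoms: C8, C3, C2, N4, N9 and C7. C8 carries the amide nitrogen and C3 carries a methyl group, while C2 and C7 are the two methylene ends of the ring. N4 and N9 leave as dinitrogen, and the four carbons C2, C3, C8 and C7 remain as a chain.

The step drawn here, read from left to right, is a retro-Diels-Alder loss of dinitrogen from a 3,6-dihydropyridazine to a diene.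

On which structures do the energies rest? The saddle point and the minima on both sides were optimised at B3LYP-D3(BJ)/def2-SVP, and every other level here is a single point on those geometries.

How high is the saddle point at each level, how do the two sides of the step compare, and how far does each single point stand from the geometry's own level? What follows is electronic energy at B3LYP-D3(BJ)/def2-SVP in the gas phase wherever nothing else is named, with each barrier counted from the reactant at its lowest located minimum.

Start with the barrier at the level of the optimisation: the calculation finds an 11.3 kcal/mol barrier in electronic energy above the reactant at its lowest located minimum at B3LYP-D3(BJ)/def2-SVP in the gas phase. The first single point on the same structures gives an 11.9 kcal/mol barrier in electronic energy above the reactant at its lowest located minimum at B3LYP/def2-SVP//B3LYP-D3(BJ)/def2-SVP in the gas phase. Another basis set and another functional bring a 13.1 kcal/mol barrier in electronic energy above the reactant at its lowest located minimum at M06-2X/6-311+G(d,p)//B3LYP-D3(BJ)/def2-SVP in the gas phase. That basis set with a different functional yields a 15.4 kcal/mol barrier in electronic energy above the reactant at its lowest located minimum at ωB97X-D/6-311+G(d,p)//B3LYP-D3(BJ)/def2-SVP in the gas phase. The final single point, with a basis set of its own, comes to a 14.3 kcal/mol barrier in electronic energy above the reactant at its lowest located minimum at ωB97M-V/def2-TZVP//B3LYP-D3(BJ)/def2-SVP in the gas phase.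

Now the two sides of the step, the diene and dinitrogen against the ring. The level of the optimisation has a reaction energy of -30.0 kcal/mol in electronic energy between the separate, relaxed molecules of the two sides at B3LYP-D3(BJ)/def2-SVP in the gas phase. The first single point brings a reaction energy of -34.0 kcal/mol in electronic energy between the separate, relaxed molecules of the two sides at B3LYP/def2-SVP//B3LYP-D3(BJ)/def2-SVP in the gas phase. Next comes a reaction energy of -35.5 kcal/mol in electronic energy between the separate, relaxed molecules of the two sides at M06-2X/6-311+G(d,p)//B3LYP-D3(BJ)/def2-SVP in the gas phase. The following single point has a reaction energy of -32.2 kcal/mol in electronic energy between the separate, relaxed molecules of the two sides at ωB97X-D/6-311+G(d,p)//B3LYP-D3(BJ)/def2-SVP in the gas phase. The final one has a reaction energy of -35.8 kcal/mol in electronic energy between the separate, relaxed molecules of the two sides at ωB97M-V/def2-TZVP//B3LYP-D3(BJ)/def2-SVP in the gas phase.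

What remains is the distance of each barrier from the geometry's own level, taken in the same order. To begin, set against B3LYP-D3(BJ)/def2-SVP, B3LYP/def2-SVP//B3LYP-D3(BJ)/def2-SVP moves the barrier, counted from the reactant at its lowest located minimum, by 0.6 kcal/mol, which counts as about the same, both in electronic energy in the gas phase. Next, set against B3LYP-D3(BJ)/def2-SVP, M06-2X/6-311+G(d,p)//B3LYP-D3(BJ)/def2-SVP raises the barrier, counted from the reactant at its lowest located minimum, by 1.7 kcal/mol, both in electronic energy in the gas phase. Then, set against B3LYP-D3(BJ)/def2-SVP, ωB97X-D/6-311+G(d,p)//B3LYP-D3(BJ)/def2-SVP raises the barrier, counted from the reactant at its lowest located minimum, by 4.0 kcal/mol, both in electronic energy in the gas phase. Finally, set against B3LYP-D3(BJ)/def2-SVP, ωB97M-V/def2-TZVP//B3LYP-D3(BJ)/def2-SVP raises the barrier, counted from the reactant at its lowest located minimum, by 2.9 kcal/mol, both in electronic energy in the gas phase.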